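`C/[N:7]=[C:2](\C)[O:1][c:4]1ccccc1[N+](=O)[O-]>>C[N:7]([C:2](C)=[O:1])[c:4]1ccccc1[N+](=O)[O-]`

`C/[N:7]=[C:2](\C)[O:1][c:4]1ccccc1F>>C[N:7]([C:2](C)=[O:1])[c:4]1ccccc1F`

One class holds both reactions shown: taken from left to right as drawn, either one is a Chapman rearrangement.

The one change between the two structures is the ring substituent: the nitro member has a nitro group where the fluoro member has a fluorine atom. Everything else in the drawing reads alike for both members, so one account will do for my notes. Left-hand side of each reaction: C2 bears a methyl group, a double bond to N7 and a single bond to O1; N7 bears the second methyl group; and O1 joins C2 to the benzene ring at C4. Right-hand side: an amide, with N7 bonded to three carbons, namely C2, C4 and its methyl group, and O1 bonded to C2 alone as a carbonyl oxygen. Going through the bonds, the right-hand side has C4-N7, a new bond, and C4-O1 is lost. In the chain, C2-N7 drops to a single bond and O1-C2 rises to a double bond. Note to self on position: on both sides, in both members, the substituent stands on the ring carbon next to C4, adjacent to the ring atom that exchanges O1 for N7 as its partner.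

Lower means further towards the negative; at 1.0 kcal/mol or less apart, two reaction energies are too close to call; one definition serves both members: right-hand side less left-hand side, taken between the reactant and the product, each at its lowest located minimum; the four numbers rest on the structures optimised in the gas phase; neither the kind of energy nor the level changes: each number is an electronic reaction energy at B3LYP-D3(BJ)/def2-SVP. In the gas phase the reaction energy of the nitro member is -17.7 kcal/mol and that of the fluoro member -21.9 kcal/mol: a difference of 4.2 kcal/mol, and the fluoro member lies lower. Taken in a conductor-like polarizable continuum model of toluene, the reaction energy is -19.1 kcal/mol in the nitro member's case and -22.6 kcal/mol in the fluoro member's; the difference comes to 3.5 kcal/mol, and the lower value belongs to the fluoro member. The difference, the fluoro member's reaction energy less the nitro member's, is what a formal exchange would cost or give: the fluoro member's reaction forwards together with the nitro member's backwards. The step from the gas phase to the conductor-like model of toluene changes the reaction energy of the nitro member by -1.4 kcal/mol and that of the fluoro member by -0.7 kcal/mol: the difference goes from -4.2 kcal/mol to -3.5 kcal/mol, a change of 0.7 kcal/mol. From 132 reactions of this class 178 pairs were formed and counted: signs aside, the median is 0.7 kcal/mol for a reaction energy's shift and 0.2 kcal/mol for a difference's change, and 0.5 kcal/mol bounds the change in eight pairs out of ten; 67 pairs can be ranked in the gas phase, and in the conductor-like model of toluene the ranking is unchanged in 53, reversed in none and lost, as too close, in 14; that count includes this pair. Looking ahead to the next pair of this class, take the difference in the conductor-like model of toluene to be its value in the gas phase: within 0.5 kcal/mol of that value eight times out of ten; in 53 of the 67 ranked pairs the lower member stays the same; single reaction energies are shifted at least twice as much, 0.7 kcal/mol against 0.2 kcal/mol in the median; what is measured is the change of medium, not the error of the continuum model. This pair: a change of 0.7 kcal/mol in the difference, outside the 0.5 kcal/mol that covers eight pairs in ten; and the fluoro member keeps the lower reaction energy from the gas phase to the conductor-like model of toluene.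

How often such an estimate holds was counted on some computed cases of the class; for further cases it may hold less often.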